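`C[C:3](=O)[CH2:9]/[C:5](C)=[CH:1]/C`

Good morning; keep your eye on one bond to begin with. C9-C3 is the bond that the opening step breaks. Find it in the starting molecule `C/C=C(\C)CC(C)=O`, drawn with labels as `C[C:3](=O)[CH2:9]/[C:5](C)=[CH:1]/C`. C3 is the carbonyl carbon of an acetyl group: it carries a methyl group and the doubly bonded oxygen. C9 is the methylene carbon bonded to it. What lies beyond C9? The alkene: C5, which carries a methyl group, is doubly bonded to C1, which carries one hydrogen and a methyl group of its own. You have a three-carbon unit, C9, C5 and C1. The acetyl group is bonded to one side of it and the double bond stands on the other side.

In step 1 C3-C1 forms and C9-C3 breaks. What molecule does that give? You get `C=C(C)[C@H](C)C(C)=O`, with labels `C[C:3](=O)[C@@H:1](C)[C:5](C)=[CH2:9]`. Read it off the drawing. The acetyl carbon C3 is now bonded to C1, which keeps its hydrogen and its methyl group and has become a stereocentre. C9 has no bond to the acetyl group in this product; it is a terminal methylene carbon. The double bond has changed places as well: C9-C5 rises to a double bond, and C5-C1 drops to a single bond. Reactant and product are isomers, one molecule on each side.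

Now the middle picture, the saddle point. The reacting atoms C3, C9, C5 and C1 form a ring of four atoms there. How long are the two bonds to C3? The optimised structure has 2.05 Å for C3-C1 and 2.05 Å for C9-C3 at the saddle point of step 1. A word on the measure that comes next: the bond orders are of Wiberg's kind, in the IAO basis and the charges are IAO charges, at B3LYP-D3(BJ)/def2-SVP on the data set's geometries. By that measure the saddle point shows a bond order of 0.42 for C3-C1 at the saddle point of step 1 and a bond order of 0.43 for C9-C3. And the two bonds inside the three-carbon unit? They come out with a bond order of 1.28 for C9-C5 and a bond order of 1.28 for C5-C1.

How high does this saddle point stand? You need to know what kind of energy is meant.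

At B3LYP-D3/TZVP in the gas phase, all energies are electronic energies, without zero-point or thermal corrections; a barrier counts from the molecule before its step, optimised on its own. Energies: the RGD1 data set's own, at B3LYP-D3/TZVP; bond orders and charges: ours, at B3LYP-D3(BJ)/def2-SVP on its geometries; the set tied each saddle point to its reaction by a trained classifier and reports no path followed from any of them at a DFT level. The data set lists step 2 in the opposite direction: there the side told here as the reactant is listed as the product, and the barrier told here is counted from the data set's own energies of the saddle point and of that side.

With that said, the calculation finds a barrier of 64.7 kcal/mol for step 1. Beside it stands a reaction energy of 0.6 kcal/mol for step 1.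

One caution as you carry the labels on.

Which of several like atoms carries a label into the next step is our convention, no finding; otherwise an atom keeps its label throughout.

Now take `[CH2:9]=[C:5](C)[C@H:1](C)[C:3](C)=O` as the reactant of the second step. In step 2 C5-C3 and C1-C9 form and C1-C3 breaks. What does that give? It gives `CC(=O)[C@@]1(C)C[C@@H]1C`, with labels `C[C:3](=O)[C@:5]1(C)[C@@H:1](C)[CH2:9]1`. This product holds a three-membered ring. Its corners are C5, C1 and C9. C1-C9 is the new bond that closes it, and C5-C9 drops to a single bond; the product has no carbon-carbon double bond. Where is the acetyl group? C3 is bonded to C5, which also carries its methyl group and two ring bonds, a carbon with four carbon neighbours. C1 has given up the acetyl group and keeps its hydrogen and its methyl group. Both C5 and C1 are drawn as stereocentres, and C9 is the methylene corner of the ring.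

At the saddle point of this step the reacting atoms C3, C1, C5 and C9 form a ring of four atoms. How do the three changing distances look? In the computed geometry you find 1.60 Å for C1-C3 and 1.57 Å for C5-C3 and 2.20 Å for C1-C9 at the saddle point of step 2. For the two bonds to C3 the analysis has a bond order of 0.77 for C1-C3 and a bond order of 0.80 for C5-C3. The ring-closing pair shows a bond order of 0.39 for C1-C9, and beside it stands a bond order of 1.40 for C5-C9.

And the height? The climb comes out as a barrier of 83.2 kcal/mol for step 2. For the way back you have a reverse barrier of 76.9 kcal/mol for step 2. The step comes with a reaction energy of 6.3 kcal/mol for step 2.

What has changed, by the labels, over both steps?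

From the first structure to the last, by the labels: C5-C3 and C1-C9 are there at the end and were not at the start; C9-C3 was there at the start and is not at the end; C3-C1 forms and breaks again on the way.

Now lay the two steps end to end, with care.

The numbers do not say that a molecule would take this road: the data set holds each step as an entry of its own, and the joining is ours: one entry's product is the next entry's reactant, and its energies in the two entries agree within 0.05 kcal/mol.

On the two ways of measuring this chain of steps: the largest barrier is step 2's, 83.2 kcal/mol; the largest rise, 83.8 kcal/mol, runs from the starting molecule to step 2's saddle point; both end at that saddle point: judged by electronic energy, no step of this chain is called the slowest. In detail: step 2's barrier, 83.2 kcal/mol, is counted from the product of step 1, which lies 0.6 kcal/mol above the starting molecule: so the saddle point of step 2 lies 83.8 kcal/mol above the starting molecule. Stand on the middle molecule and look both ways: from the product of step 1 the way back is lower than the way on: 64.2 kcal/mol back over step 1's saddle point, 83.2 kcal/mol on over step 2's. As for the ring product: the end of this chain lies 6.9 kcal/mol above the starting molecule. On the top: the highest point of this chain is the saddle point of step 2, 83.8 kcal/mol above the starting molecule. And on the rise: the largest rise of this chain, 83.8 kcal/mol, runs from the starting molecule to the saddle point of step 2.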